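I look at the drawing first: `COC(=O)[N:7]=[N+:5]=[N-:4].CS(=O)(=O)[C:1](C)=[CH2:2]>>COC(=O)[N:7]1[N:5]=[N:4][CH2:2][C@:1]1(C)S(C)(=O)=O`. N7 carries a carbonyl group, and that carbonyl carries a methoxy group. N7 is bonded to N5, and N5 to N4, so three nitrogens stand in a row. C1 carries a methyl group and a methylsulfonyl group. C2 is a bare methylene end. Partner A is `COC(=O)[N:7]=[N+:5]=[N-:4]`, which bears N4, N5 and N7, and partner B is `[CH2:2]=[C:1](C)S(C)(=O)=O`, which bears C1 and C2. The step drawn here, read from left to right, is a 1,3-dipolar cycloaddition of an azide to an alkene.

What has to change? Two bonds form: N7-C1 and N4-C2. C1-C2 drops to a single bond, and N7-N5 drops to a single bond too. The product `COC(=O)N1N=NC[C@]1(C)S(C)(=O)=O` has a ring of five atoms.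

Now I ask what the structures alone would suggest. The forecaster reasoned that the sulfonyl group would pull electrons out of partner B. It reasoned that the carbonyl group on N7 would make N7 a poor nucleophile. The forecaster expected N4 to attack C2 as the main interaction, with N4-C2 further along than N7-C1 at the transition state. The forecaster thought the two groups on C1 would push N7-C1 out to a greater length. It judged that a better frontier orbital match would bring the barrier down somewhat, and it thought the size of the sulfonyl group would push back. The forecaster guessed a length for each forming bond and a height for the barrier.

I go to the transition state. How long are the two forming bonds? The optimised structure has N7-C1 at 2.20 Å and N4-C2 at 2.06 Å at the transition state. The forecast of 2.35 Å for N7-C1 came out 0.15 Å too long, which counts as a hit. On the other forming bond, the forecast of 2.10 Å for N4-C2 came out 0.04 Å too long, which counts as a hit.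

The charges are IAO charges and the bond orders are of Wiberg's kind, in the IAO basis, at B3LYP-D3(BJ)/def2-SVP. How far has each bond come? I read an N7-C1 bond order of 0.29 at the transition state and an N4-C2 bond order of 0.41. N7-C1 has made 29% of its change in bond order, and N4-C2 has made 40% of its change in bond order. As for the relative progress of the two bonds, the blind forecast that N4-C2 would be further along than N7-C1 at the transition state has the numbers leaning in its favour: they put N4-C2 ahead, though not by enough on every measure for a firm call. And the two bonds that drop to single? The same structure shows a C1-C2 bond order of 1.51 at the transition state and an N7-N5 bond order of 1.35. Where does that put the saddle point on the path? The two forming bonds have made 35% of their change in bond order on average. The transition state is early. Along the path the bonds change in one stage.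

Now the energy. What follows is electronic energy at ωB97M-V/def2-TZVP on geometries from B3LYP-D3(BJ)/def2-SVP in the gas phase, with each barrier counted from the complex of the two partners, wherever nothing else is named. How high is the climb? The calculation gives a barrier of 28.5 kcal/mol at ωB97M-V/def2-TZVP//B3LYP-D3(BJ)/def2-SVP in the gas phase, in electronic energy, above the complex of the two partners. The blind forecast of 19.0 kcal/mol for the barrier in electronic energy above the complex of the two partners at ωB97M-V/def2-TZVP//B3LYP-D3(BJ)/def2-SVP in the gas phase came out 9.5 kcal/mol too low.

What does it cost to bend each partner into shape? The electronic distortion energy of partner B at B3LYP-D3(BJ)/def2-SVP in the gas phase, 14.6 kcal/mol, is smaller than that of partner A, 24.3 kcal/mol. The two distorted partners then meet with an electronic interaction energy of -26.5 kcal/mol between the two distorted partners at the transition state at B3LYP-D3(BJ)/def2-SVP in the gas phase.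

Where does the step end? It ends with a -24.5 kcal/mol reaction energy at ωB97M-V/def2-TZVP//B3LYP-D3(BJ)/def2-SVP in the gas phase, in electronic energy, between the minima at the two ends of the path.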